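`C[Si](C)(C)[N:6]=[N+:3]=[N-:9].CC(=O)[C:4](C)=[CH2:1]`

Look for the bonds that have to be made and broken, with N6-C1 and N9-C4 as the two new ones, in this reaction: `C[Si](C)(C)[N:6]=[N+:3]=[N-:9].CC(=O)[C:4](C)=[CH2:1]>>CC(=O)[C@@:4]1(C)[N:9]=[N:3][N:6]([Si](C)(C)C)[CH2:1]1`. As drawn, from left to right, this step is a 1,3-dipolar cycloaddition of an azide to an alkene.

What stands on the left of the arrow? One molecule is trimethylsilyl azide, a chain of three nitrogens, N6, N3 and N9, with a silicon atom on N6. That silicon carries three methyl groups. As drawn, N3 has the formal positive charge, N9 has the formal negative charge, and N6 has none. The other molecule holds a carbon-carbon double bond, C1-C4. You can see at once that its two ends differ: C1 is a bare methylene end with two hydrogens, while C4 carries a methyl group and an acetyl group and has no hydrogen at all.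

Which end meets which? N6, the nitrogen with the silyl group, forms its new bond to the methylene carbon C1. The terminal nitrogen N9 forms its new bond to C4, the carbon with the two substituents. Does anything break outright? Nothing does, as drawn: N6-N3 drops to a single bond, and C1-C4 drops to a single bond. N3-N9 is drawn as a double bond on both sides of the arrow.

And what is new in the product? You now have a five-membered ring of C1, C4, N9, N3 and N6, and the formal charges are gone. C4 has become a ring carbon with four different neighbours, drawn with one defined configuration.

The geometries come from B3LYP-D3(BJ)/def2-SVP; the barriers, electronic energies in the gas phase, count from the separated molecules. At B3LYP/def2-SVP this step's barrier is 22.2 kcal/mol, at B3LYP-D3(BJ)/def2-SVP 12.9 kcal/mol: a move by -9.3 kcal/mol. That move has a median of -7.8 kcal/mol in its class (443 steps computed alike) and runs from -9.4 kcal/mol to -6.3 kcal/mol in eight of ten: this step lies inside that span. Add the class's median to a barrier at B3LYP/def2-SVP: in eight of ten or more of these steps the sum lay within 1.6 kcal/mol of the barrier at B3LYP-D3(BJ)/def2-SVP; on a next step of the class allow for as much. For this step too the sum came within the allowance: 14.4 kcal/mol, 1.5 kcal/mol from its barrier at B3LYP-D3(BJ)/def2-SVP.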